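`[CoH:1]<-1(<-[CH2:6]=[CH:2]1[C@H]1C(=C)C(Oc2cc(OC)cc(c21)OC)=O)(<-[C-]#[O+])(<-[C-:5]#[O+])<-[P:4](C)(C)C`

Beside Co1 we find a hydride, H1, and a vinyl group, C2-C6, held side-on; its inner carbon C2 carries a six-membered lactone ring fused to a dimethoxybenzene, and that ring bears a methylidene group next to the carbon joined to C2. We write the step out: `[CoH:1]<-1(<-[CH2:6]=[CH:2]1[C@H]1C(=C)C(Oc2cc(OC)cc(c21)OC)=O)(<-[C-]#[O+])(<-[C-:5]#[O+])<-[P:4](C)(C)C>>[Co:1](<-[C-]#[O+])(<-[P:4](C)(C)C)([C@@H:2]([CH3:6])[C@@H]1c2c(OC)cc(cc2OC(C1=C)=O)OC)<-[C-:5]#[O+]`. An arrow in the drawing marks a ligand atom that lends electrons to the metal, and neighbouring carbons with arrows are held side-on as one unit. At the start Co1 holds trimethylphosphine and two carbon monoxide ligands. In the end drawing C2 sits on Co1 and C6 has become a methyl group on C2. In kind, the step is an insertion of an alkene into a cobalt-hydrogen bond that gives the branched alkyl. C6-H1 forms while Co1-H1 and Co1-C6 turn into an agostic contact. The lactone, the methylidene group and the methoxy groups look the same on both sides of the drawing.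

The drawing leaves questions open, and we put them on the board. Which spin state do we work in? How does the alkene meet the bond from Co1 to H1? Which neighbour does P4 keep on Co1? What becomes of H1 and C6 on the metal at the end? The neural network potential OrbMol v2 produced energies and coordinates; OrbMol v2 approximates ωB97M-V/def2-TZVPD, and a small network trained at this level on similar steps corrected both geometries and energies. We take the questions in turn. All three points were calculated with paired spins, as a singlet. The alkene starts turned across the bond from Co1 to H1 and has not fully lined up at the transition state. On Co1, P4 starts beside H1, and at the end it still stands beside H1. At the end H1 and C6 are held by Co1 in an agostic contact, which the drawing does not show.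

How far along is the new bond at the saddle point? At the saddle point C6-H1 is 1.62 Å, in the product form 1.16 Å. Does the metal let go of H1 early? Co1-H1 is 1.47 Å in the reactant form, 1.49 Å in the transition structure and 1.77 Å in the product form. And what about C6 on the metal? In the reactant form Co1-C6 is 2.04 Å, at the transition state 2.06 Å, in the product form 2.21 Å. We check the alkene itself next: C2-C6 runs from 1.40 Å through 1.43 Å in the transition state to 1.51 Å. Then we turn to C2 on the metal. Co1-C2 is 2.01 Å at the saddle point and 1.95 Å in the product form. How wide is the angle at the metal between C2 and H1? The angle C2-Co1-H1 is 81° at the transition state. Does C5, the carbonyl carbon on Co1, feel the change? At the saddle point Co1-C5 reads 1.78 Å; it is 1.80 Å in the reactant form and 1.76 Å in the product form.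

What does the step cost, and where does the end sit against the start? Numbers mean gas-phase electronic energy, measured from the first minimum. From there we face a climb of 13.8 kcal/mol to the saddle point. A single starting conformer stands behind the barrier. The end lies 1.6 kcal/mol above the start. Zero-point energy is left out of the electronic energies, while a hydrogen moves in this step. One arrangement of the ligands was computed. No other reactive group of the molecule was tried. Which carbon ends on cobalt was set by the drawing and not found by the calculation.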